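`CC[C@@H]1[C@@H]([N+](=O)[O-])[C@@H:7]2[CH:3]=[CH:1][C@H:6]1[N:2]=[N:9]2`

Look first at the drawing, and start with the two bridgehead carbons, C6 and C7. C6 holds N2 and C7 holds N9, and those two nitrogens are joined by a double bond. Next to C6 sits the ring carbon with the ethyl group. Next to C7 sits the ring carbon with the nitro group. The other bridge is the double bond C3-C1. Here is the step: `CC[C@@H]1[C@@H]([N+](=O)[O-])[C@@H:7]2[CH:3]=[CH:1][C@H:6]1[N:2]=[N:9]2>>CC[C@@H]1[C@@H]([N+](=O)[O-])[CH:7]=[CH:3][CH:1]=[CH:6]1.[N:2]#[N:9]`. The step drawn here, read from left to right, is a retro-Diels-Alder loss of dinitrogen from the bicyclic adduct of an azine and an alkene.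

What must change? C6-N2 and N9-C7 break, and dinitrogen leaves. C7-C3 and C6-C1 each rise to a double bond. C3-C1 drops to a single bond. The carbon ring that stays behind has six members.

What would you predict from this alone? From these structures one would expect a strongly downhill step. The forecaster reasoned that the new triple bond and the conjugated diene should supply the driving force. It reasoned that so stable a product should bring an early transition state. The forecaster expected the two carbon-nitrogen bonds to be only moderately stretched there. The forecaster judged that the ethyl and nitro groups should change little.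

So how high is the barrier? The level is ωB97M-V/def2-TZVP//B3LYP-D3(BJ)/def2-SVP in the gas phase, the energies are given in electronic energy and a barrier is counted from the reactant at its lowest located minimum, unless something else is named. The step has to clear a barrier of 9.3 kcal/mol at ωB97M-V/def2-TZVP//B3LYP-D3(BJ)/def2-SVP in the gas phase, in electronic energy, above the reactant at its lowest located minimum. The blind forecast of 30.0 kcal/mol for the barrier in electronic energy above the reactant at its lowest located minimum at ωB97M-V/def2-TZVP//B3LYP-D3(BJ)/def2-SVP in the gas phase was 20.7 kcal/mol too high.

Now keep the saddle point and change the kind of energy. Zero-point energy comes first, and with it you have a barrier of 7.5 kcal/mol at ωB97M-V/def2-TZVP//B3LYP-D3(BJ)/def2-SVP in the gas phase, in electronic energy with zero-point energy, above the reactant at its lowest located minimum. Enthalpy is next, with a barrier of 7.7 kcal/mol at ωB97M-V/def2-TZVP//B3LYP-D3(BJ)/def2-SVP in the gas phase, in enthalpy, above the reactant at its lowest located minimum. And free energy? Here you read a barrier of 7.4 kcal/mol at ωB97M-V/def2-TZVP//B3LYP-D3(BJ)/def2-SVP in the gas phase, in free energy (harmonic, 1 atm), above the reactant at its lowest located minimum. The standard state can be changed on its own, which brings a barrier of 7.4 kcal/mol at ωB97M-V/def2-TZVP//B3LYP-D3(BJ)/def2-SVP in the gas phase, in free energy (harmonic, 1 M), above the reactant at its lowest located minimum.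

What are low modes after Grimme? Each vibration's entropy lies between that of a harmonic oscillator and that of a free rotor, the softer the vibration the closer to the rotor, while zero-point energy and enthalpy stay harmonic. This treatment brings a barrier of 7.4 kcal/mol at ωB97M-V/def2-TZVP//B3LYP-D3(BJ)/def2-SVP in the gas phase, in free energy (low modes after Grimme, 1 atm), above the reactant at its lowest located minimum. With both changes in place you arrive at a barrier of 7.4 kcal/mol at ωB97M-V/def2-TZVP//B3LYP-D3(BJ)/def2-SVP in the gas phase, in free energy (low modes after Grimme, 1 M), above the reactant at its lowest located minimum.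

Next, hold the geometries and vary the method. Keeping the structures of the saddle point and of the minima on both sides as B3LYP-D3(BJ)/def2-SVP gave them, the barrier in electronic energy above the reactant at its lowest located minimum in the gas phase is 6.0 kcal/mol at B3LYP-D3(BJ)/def2-SVP, 4.8 kcal/mol at B3LYP-D3(BJ)/def2-TZVP, 8.1 kcal/mol at M06-2X/6-311+G(d,p), 9.7 kcal/mol at ωB97X-D/6-311+G(d,p) and 9.3 kcal/mol at ωB97M-V/def2-TZVP. Take the shifts one at a time. With B3LYP-D3(BJ)/def2-SVP as the reference, B3LYP-D3(BJ)/def2-TZVP//B3LYP-D3(BJ)/def2-SVP gives a barrier, counted from the reactant at its lowest located minimum, that is 1.2 kcal/mol lower, in electronic energy in the gas phase. Next, with B3LYP-D3(BJ)/def2-SVP as the reference, M06-2X/6-311+G(d,p)//B3LYP-D3(BJ)/def2-SVP gives a barrier, counted from the reactant at its lowest located minimum, that is 2.1 kcal/mol higher, in electronic energy in the gas phase. Last, with B3LYP-D3(BJ)/def2-SVP as the reference, ωB97X-D/6-311+G(d,p)//B3LYP-D3(BJ)/def2-SVP gives a barrier, counted from the reactant at its lowest located minimum, that is 3.7 kcal/mol higher, in electronic energy in the gas phase.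

Where does the step lead? The path ends with a reaction energy of -40.3 kcal/mol at ωB97M-V/def2-TZVP//B3LYP-D3(BJ)/def2-SVP in the gas phase, in electronic energy, between the minima at the two ends of the path. The geometry's own method gives a reaction energy of -38.6 kcal/mol at B3LYP-D3(BJ)/def2-SVP in the gas phase, in electronic energy, between the minima at the two ends of the path. The separated products give a reaction energy of -38.4 kcal/mol at ωB97M-V/def2-TZVP//B3LYP-D3(BJ)/def2-SVP in the gas phase, in electronic energy, between the separate, relaxed molecules of the two sides. The blind forecast of -45.0 kcal/mol for the reaction energy in electronic energy between the separate, relaxed molecules of the two sides at ωB97M-V/def2-TZVP//B3LYP-D3(BJ)/def2-SVP in the gas phase was 6.6 kcal/mol too low.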